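In `C[c:4]1[n:1][cH:5][cH:10][n:7][n:2]1.CS[CH:11]=[CH2:3]>>CS[C@@H:11]1[C@:4]2(C)[N:1]=[CH:5][C@@H:10]([N:7]=[N:2]2)[CH2:3]1` the new bonds are C4-C11 and C10-C3, and C11-C3 drops to a single bond. The step drawn here, read from left to right, is a Diels-Alder reaction of an azine with an alkene. No bond between two atoms is lost outright. The azine, `C[c:4]1[n:1][cH:5][cH:10][n:7][n:2]1`, is a six-membered ring of three nitrogen and three carbon atoms. Its atoms run C4, N1, C5, C10, N7, N2 and back to C4, with N2 and N7 adjacent. The alkene, `[CH2:3]=[CH:11]SC`, is methyl vinyl sulfide, in which C11 is the carbon bonded to sulfur and C3 is the methylene end. C4 carries a methyl group and C10 a hydrogen, and these two ring atoms stand opposite each other across the ring. C11 carries the methylthio group and a hydrogen. Within the ring, C4-N1, C4-N2, C5-C10 and N7-C10 drop to single bonds, N2-N7 rises to a double bond, and N1-C5 rises to a double bond. The product, `CS[C@H:11]1[CH2:3][C@H:10]2[CH:5]=[N:1][C@:4]1(C)[N:2]=[N:7]2`, is bicyclic: C4 and C10 are its bridgeheads, linked by three bridges of two atoms each, namely N1-C5, N2-N7 and C11-C3. A reaction energy is the difference between the separate, relaxed molecules of the two sides; both levels are run on one set of geometries, from B3LYP-D3(BJ)/def2-SVP; electronic energies in the gas phase are used throughout. From B3LYP-D3(BJ)/def2-SVP to ωB97M-V/def2-TZVP this step's reaction energy goes from -12.6 kcal/mol to -15.5 kcal/mol; the shift is -2.9 kcal/mol. For this class (586 counted steps), shifts run from -5.1 kcal/mol to -2.7 kcal/mol in eight cases of ten, with a median of -3.8 kcal/mol; among those counted, this step lies inside that span. For a further step in this class, the estimate of the reaction energy at ωB97M-V/def2-TZVP is the value at B3LYP-D3(BJ)/def2-SVP less 3.8 kcal/mol, give or take 1.3 kcal/mol (how far the span above reaches from its median); the margin tells how well the one level can stand in for the other in this class, not how accurate either is. For this step the rule yields -12.6 kcal/mol less 3.8 kcal/mol, that is -16.4 kcal/mol, against -15.5 kcal/mol at ωB97M-V/def2-TZVP, a gap of 0.9 kcal/mol, inside the margin.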